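How high is the barrier when a rhodium hydride hands its hydrogen to a vinyl group on an epoxide? Start with the drawing: `[RhH:4]<-1(<-[P](C)(C)c2ccccc2)(<-[C-:2]#[O+])(<-[C-]#[O+])<-[CH:3](=[CH2:5]1)[C@]1(C)[C@H](C[C@H]2C(=C)CC[C@H]3[C@@](CCC[C@]23C)(C)C(=O)O)O1>>[Rh:4]([C@@H:3]([CH3:5])[C@@]1([C@@H](O1)C[C@H]1C(CC[C@@H]2[C@@]1(CCC[C@@]2(C(O)=O)C)C)=C)C)(<-[C-:2]#[O+])(<-[C-]#[O+])<-[P](C)(C)c1ccccc1`

The neural network potential OrbMol v2 gave structures and energies. An arrow marks a ligand atom that lends electrons to the metal, and neighbouring carbons with arrows are held side-on as one unit. In the starting complex Rh4 carries dimethylphenylphosphine and two carbon monoxide ligands, plus H4 and the vinyl unit C3 and C5. C3 ties into an epoxide carbon that carries a methyl group, and the other epoxide carbon leads through a methylene to two fused rings with a carboxylic acid and an exocyclic methylene. In kind, the step is an insertion of an alkene into a rhodium-hydrogen bond that gives the branched alkyl. As drawn, C5-H4 forms, and Rh4-H4 and Rh4-C5 break. The alkene starts turned across the bond from Rh4 to H4 and must line up on the way. One arrangement of the ligands was computed.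

The forecaster, given the structures, the kind of step and a remark on the starting form but no number, took the start as a crowded five-coordinate hydride whose carbonyls pulled electron density off the metal while the phosphine gave back only moderately. That made the hydrogen mobile and the alkene hold fairly weak, it reasoned. The turn of the alkene looked cheap and was folded into the overall climb, the turned form being the immediate precursor of the saddle. With rhodium left on C3 beside the quaternary epoxide carbon and its large framework, it added some strain at the saddle, gave the epoxide oxygen little electronic help, and put the barrier a little above that of a simple alkene. For the end it pictured a four-coordinate alkyl that gained a carbon-hydrogen and a metal-carbon bond, yet the crowded secondary alkyl and the lost coordination held the driving force to mild exothermicity. The saddle it judged early and hydride-like, with Rh4-H4 stretched only a little and C5-H4 still long.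

Now for what the calculation found. OrbMol v2 imitates ωB97M-V/def2-TZVPD, and a small network taught at this level on similar steps corrected its electronic energies. The electronic energies hold no zero-point energy, and a hydrogen moves in this step. Counting starts at the starting form, with gas-phase electronic energy. The climb reaches a saddle point 14.8 kcal/mol above the start. One starting conformer stands behind the barrier. For the barrier the forecast stood at 12.0 kcal/mol, 2.8 kcal/mol too low. Counted from the start, the final form is 4.9 kcal/mol lower. The step also carries a return barrier of 19.7 kcal/mol. The guess for the end minus the start, -6.0 kcal/mol, lay 1.1 kcal/mol too low.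

Bond lengths next, the moving hydrogen first. Rh4-H4 runs from 1.56 Å in the starting form to 1.64 Å at the top of the barrier. For Rh4-H4 in the transition state the forecast stood at 1.63 Å, 0.01 Å too short. C5-H4 is 1.53 Å at the top of the barrier and 1.09 Å in the final form. On C5-H4 in the transition state the forecaster named 1.72 Å, which is 0.19 Å too long. Then the vinyl carbons. Rh4-C5 comes to 2.30 Å at the top of the barrier, and Rh4-C3 is 2.22 Å at the top of the barrier. At the top of the barrier C3-C5 reads 1.42 Å; it is 1.39 Å in the starting form and 1.53 Å in the final form. Over on the carbonyl, at the top of the barrier Rh4-C2 stands at 1.93 Å; it is 1.94 Å in the starting form and 1.89 Å in the final form. The angles finish the picture: the angle C3-Rh4-H4 measures 78° at the top of the barrier, and the angle Rh4-H4-C5 measures 93° at the top of the barrier.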